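A: Take the drawn reactant of the 3-pyridyl member, `F[Si:4](F)(F)[CH2:1]/[CH:2]=[CH:8]/c1cccnc1`. A trifluorosilyl group sits on the methylene carbon C1, C2 and C8 share the double bond, and the ring stands on C8. The other member, `Fc1ccccc1/[CH:8]=[CH:2]/[CH2:1][Si:4](F)(F)F`, carries a 2-fluorophenyl ring on C8, and nothing else differs.

B: What separates the two rings as drawn?

A: Each ring is six-membered. The 3-pyridyl ring holds a nitrogen among its ring atoms, and the 2-fluorophenyl ring holds a fluorine on the carbon next to the point of attachment.

B: And the reaction itself?

A: The silicon migrates from one end of the allyl chain to the other: `F[Si:4](F)(F)[CH2:1]/[CH:2]=[CH:8]/c1cccnc1>>F[Si:4](F)(F)[C@@H:8](c1cccnc1)[CH:2]=[CH2:1]`. Si4-C8 forms, Si4-C1 breaks, C1-C2 rises to a double bond and C2-C8 drops to a single bond. The second member does the same: `Fc1ccccc1/[CH:8]=[CH:2]/[CH2:1][Si:4](F)(F)F>>Fc1ccccc1[C@H:8]([CH:2]=[CH2:1])[Si:4](F)(F)F`.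

B: Then the changed group sits directly on C8, an atom that gains a bond. C1, the atom that loses the silicon, lies at the other end of the chain. Two questions are open. What does swapping one ring for the other do to the barrier? And which silicon-carbon bond answers to the swap, the one forming at C8 or the one breaking at C1?

A: For the first we need energies. Energies are given in electronic energy at ωB97M-V/def2-TZVP//B3LYP-D3(BJ)/def2-SVP in the gas phase, unless something else is named, and a barrier is counted from the reactant at its lowest located minimum.

B: And the swap?

A: From the 3-pyridyl member to the 2-fluorophenyl member the barrier in electronic energy above the reactant at its lowest located minimum at ωB97M-V/def2-TZVP//B3LYP-D3(BJ)/def2-SVP in the gas phase goes down by 1.8 kcal/mol, from 48.0 kcal/mol to 46.2 kcal/mol.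

B: Now the saddle points. Begin at C8, where the ring was changed. What does the forming bond look like in the pair, and what sits on the reacting atoms?

A: The charges are IAO charges and the bond orders are of Wiberg's kind, in the IAO basis, at B3LYP-D3(BJ)/def2-SVP. Across the pair, the two members are about the same in the Si4-C8 distance, the charge on Si4, the charge on C1 and the charge on C8, all at the transition state.

B: That leaves the breaking bond, at the far end of the chain.

A: Si4-C1 at the transition state of the 2-fluorophenyl member, 2.19 Å, is shorter than that bond at the transition state of the 3-pyridyl member, 2.23 Å.

B: How do the two bonds stand against each other inside each member?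

A: Si4-C1 at the transition state of the 3-pyridyl member, 2.23 Å, is longer than Si4-C8, 2.18 Å, and at the transition state of the 3-pyridyl member, Si4-C8 is less advanced than Si4-C1. For the other member, Si4-C8 at the transition state of the 2-fluorophenyl member, 2.20 Å, and Si4-C1, 2.19 Å, are about the same, and Si4-C1 is further along than Si4-C8 at the transition state of the 2-fluorophenyl member.

B: Where on the path do these saddle points stand?

A: The transition state is central in both members.

B: And where does the step end?

A: The reaction energy in electronic energy between the reactant and the product, each at its lowest located minimum at ωB97M-V/def2-TZVP//B3LYP-D3(BJ)/def2-SVP in the gas phase for the 3-pyridyl member, 5.5 kcal/mol, and that for the 2-fluorophenyl member, 4.8 kcal/mol, are about the same.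

B: What do the two barriers look like at the geometry's own level?

A: The barrier in electronic energy above the reactant at its lowest located minimum at B3LYP-D3(BJ)/def2-SVP in the gas phase for the 3-pyridyl member, 47.6 kcal/mol, is higher than that for the 2-fluorophenyl member, 45.4 kcal/mol.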